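`N[CH:5](NN[CH:4]=[O:7])[OH:6]`

Take the ring of six reacting atoms at the saddle point, C5, H5, C4, O7, H6 and O6, and read it from the reaction as drawn: `N[CH:5](NN[CH:4]=[O:7])[OH:6]>>N[C:5](NN[CH2:4][OH:7])=[O:6]`. In this step a carbon-hydrogen bond forms, a hydrogen-oxygen bond forms, a carbon-hydrogen bond breaks, a hydrogen-oxygen bond breaks, a carbon-oxygen single bond becomes a double bond and a carbon-oxygen double bond becomes a single bond; the steps of its class, steps that start from one molecule, taken from two public data sets and computed anew, all share this pattern of bonds between the same elements. For the class it counts which bonds change and which of them share an atom, nothing else in the molecule; no member has more than 10 non-hydrogen atoms.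

What is the reactant, then? You have one open chain in which C5 and C4 stand two nitrogens apart. C5 carries an amino group, the hydroxyl group O6-H6, the hydrogen H5 and a nitrogen of the nitrogen-nitrogen link. The other nitrogen of that link bears a formyl group, in which C4 is doubly bonded to O7 and carries a hydrogen of its own. Each of the two linking nitrogens also carries one hydrogen.

Which bonds change? At the C5 end, C5-H5 breaks and O6-H6 breaks. At the formyl end, C4-H5 forms and O7-H6 forms. C5-O6 rises to a double bond, and C4-O7 drops to a single bond.

And what is new in the product, `N[C:5](=[O:6])NN[CH2:4][OH:7]`? C5 is now a carbonyl carbon bearing O6, the amino group and a nitrogen, and C4 now bears two hydrogens, a nitrogen and the hydroxyl group O7-H6.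

B3LYP-D3(BJ)/def2-SVP, gas phase, for energies, geometries and harmonic frequencies alike; in this class one molecule passes through the saddle point, and both barriers count from the minimum at the reactant end of the path. No vibration is ever at rest; what all of them keep at absolute zero is the zero-point energy, and its change enters the barrier. For this step the calculation gives 52.1 kcal/mol in electronic energy and 47.3 kcal/mol with zero-point energy: its correction is -4.8 kcal/mol. Among 76 steps of this class the correction runs from -5.1 kcal/mol to -3.3 kcal/mol in four cases of five, with -4.2 kcal/mol as its median; the step told here lies inside that range. To estimate a further step of this class, take 4.2 kcal/mol off its electronic barrier and expect to be within 0.9 kcal/mol, as for at least four in five counted steps. For this step the median correction gives 47.9 kcal/mol, the computed barrier 47.3 kcal/mol: a gap of 0.6 kcal/mol, inside the margin.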